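In `CC(=O)C[CH:9](N)[C:8]#[N:3]>>CC(=O)C[CH:9](N)[N+:3]#[C-:8]`, the reacting carbon C9 carries an amino group and a cyano group, and its third neighbour is a hydrogen, while a methylene carbon links C9 to an acetyl group. The class of this step gathers steps that start from one molecule, drawn from two public data sets and recomputed alike, in each of which, as here, a carbon-nitrogen bond forms and a carbon-carbon bond breaks. Of a structure only the changing bonds, and which of them have an atom in common, decide on membership; 10 non-hydrogen atoms is the largest member's size. The reactant is an open-chain methyl ketone with a nitrile end. C9 has four substituents: the hydrogen, the amino nitrogen, the methylene carbon and the cyano carbon C8. C8 and N3 are joined by a triple bond, N3 is the terminal atom of the chain, and neither carries a formal charge. The cyano unit changes its point of attachment in this step: the C9-C8 bond breaks and the C9-N3 bond forms. The two changing bonds share C9, and their other ends, C8 and N3, are bonded to each other, so three atoms make up the reacting set. The product has the new C9-N3 bond and an isocyano group on C9: N3 now bears a formal positive charge and is bonded to both C9 and C8, while C8 is terminal and bears a formal negative charge. Electronic energies in the gas phase, barriers from the minimum at the reactant end of the path; both levels on geometries from B3LYP-D3(BJ)/def2-SVP. From B3LYP-D3(BJ)/def2-SVP to ωB97M-V/def2-TZVP this step's barrier goes from 48.4 kcal/mol to 46.9 kcal/mol: by -1.5 kcal/mol. Its class, 297 steps computed alike, has a median of -1.9 kcal/mol for that change, with eight of ten from -5.2 kcal/mol to +5.7 kcal/mol: this step lies inside that span. Here the allowance outweighs the class's median move, -1.9 kcal/mol; the barrier at ωB97M-V/def2-TZVP of a next step computed alike is estimated by its barrier at B3LYP-D3(BJ)/def2-SVP with the class's median added, give or take 7.6 kcal/mol: eight of ten or more of the counted steps lay inside. If nothing is added, this step's barrier at B3LYP-D3(BJ)/def2-SVP is 1.5 kcal/mol off the one at ωB97M-V/def2-TZVP; adding the median gives 46.5 kcal/mol and leaves 0.4 kcal/mol: within the allowance. This step is itself among the 297 steps counted.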